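`CN(C)C(=O)[C@@:7]1(C(F)(F)F)[CH2:6][C:5](=O)[O:2]1`

The bonds that have to change here are C6-C5, C7-O2, C6-C7 and O2-C5, with the labels as they stand in `CN(C)C(=O)[C@@:7]1(C(F)(F)F)[CH2:6][C:5](=O)[O:2]1>>CN(C)C(=O)[C:7](C(F)(F)F)=[CH2:6].O=[C:5]=[O:2]`. As drawn, from left to right, this step is a loss of carbon dioxide from a beta-lactone ([2+2] cycloreversion to an alkene).

The reactant is a single molecule built on a four-membered ring: C7 is joined to C6, C6 to C5, C5 to O2, and O2 to C7. C5 is the lactone carbonyl carbon. It carries a doubly bonded oxygen outside the ring and has no hydrogen. O2 is the ring oxygen, bonded to C5 and C7. C6 is a methylene carbon with two hydrogens, and its two other bonds go to C5 and C7.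

C7 also has no hydrogen. Its four partners are O2, C6, a trifluoromethyl group and a dimethylamide group. The dimethylamide group is attached through its carbonyl carbon, and two methyl groups stand on its nitrogen. Those four partners are all different, and the drawing gives C7 a defined configuration.

Two bonds of the ring break: C6-C5 and C7-O2. These two share no atom. Each of the two remaining ring bonds, C6-C7 and O2-C5, rises to a double bond. One molecule on the left gives two on the right, and no hydrogen changes its carbon.

C6-C7 is the double bond of the new alkene: C6 now ends the molecule as a methylene, and C7 bears the trifluoromethyl and dimethylamide groups, with its stereocentre gone. O2-C5 is the new double bond of carbon dioxide, and C5 now bears two oxygens and nothing else. The amide group and the fluorines appear in the list of changing bonds nowhere.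

Both barriers count from the reactant at its lowest located minimum, at B3LYP-D3(BJ)/def2-SVP, with geometries and harmonic frequencies of that level, as an ideal gas at 298.15 K and 1 atm; in this class one molecule passes through the saddle point. Added here are the changes in zero-point energy and thermal enthalpy and the entropy term, which is minus the temperature times the change in entropy. In electronic energy 43.1 kcal/mol, in free energy 39.8 kcal/mol: this reaction's correction comes to -3.3 kcal/mol. By itself the entropy term is -1.2 kcal/mol: on one molecule's way to the saddle point, translation and nearly all rotation stay as they were. In the 170 reactions counted for this class the median correction is -2.9 kcal/mol, four in five from -3.4 kcal/mol to -2.3 kcal/mol; here it lies inside that range. What to try on a further reaction of the class: take off 2.9 kcal/mol, allow a margin of 0.6 kcal/mol; at least four cases in five stayed inside that. Here: 40.2 kcal/mol with the median correction, 39.8 kcal/mol by the calculation: 0.4 kcal/mol apart, inside the margin.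

How often such an estimate holds was counted on some computed cases of the class; for further cases it may hold less often.

B3LYP-D3(BJ)/def2-SVP puts this step's electronic barrier too low: on the same geometries ωB97M-V/def2-TZVP gives 51.0 kcal/mol.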